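`CC[CH:6]=[C:4]=O.CC[CH:5]=[C:3]=O`

Quick look at what sits where: C6 and C5 each carry an ethyl group and a hydrogen, and C4 and C3, the carbons next to them, each carry an oxygen: `CC[CH:6]=[C:4]=O.CC[CH:5]=[C:3]=O>>CC[C@H:6]1[C:4](=O)[C@H:5](CC)[C:3]1=O`. As drawn, from left to right, this step is a [2+2] cycloaddition of two ketenes to a cyclobutane-1,3-dione.

Left side: two molecules of one compound, `CCC=C=O`, told apart by their labels alone. In one of them, C6 is doubly bonded to C4, and C4 is doubly bonded to its oxygen. In the other, C5 and C3 stand in the same arrangement. Right side: a single molecule, `CC[C@H]1C(=O)[C@H](CC)C1=O`, built on a four-membered carbon ring.

Two bonds form, and each of them links one reactant to the other. C6-C3 forms, joining the ethyl-bearing carbon of one reactant to the oxygen-bearing carbon of the other. C4-C5 forms, the same pairing the other way round. Inside the reactants, C6-C4 drops to a single bond, and C5-C3 drops to a single bond. In the ring the ethyl-bearing carbons alternate with the oxygen-bearing ones. The product as drawn gives C6 and C5 each a defined configuration, and neither has one in its reactant.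

For both reaction energies the reactant side's energy is taken off the product side's: a difference between the separate, relaxed molecules of the two sides; everything here is at B3LYP-D3(BJ)/def2-SVP in the gas phase, the geometries and harmonic frequencies too; in this class two molecules become one. The correction of this step is +3.7 kcal/mol: its reaction energy is -30.5 kcal/mol in electronic energy and -26.8 kcal/mol with zero-point energy. Every vibration keeps some energy even at absolute zero, its zero-point energy; where two molecules join, part of their translation and rotation turns into new vibrations, which add to the product side's zero-point energy. Across all classes, over 22,029 computed steps in which two molecules become one (none larger than 28 non-hydrogen atoms), the middle one of the corrections is +4.5 kcal/mol; four in five stay between +3.4 kcal/mol and +5.6 kcal/mol; without a class to go by, the estimate is the electronic reaction energy plus 4.5 kcal/mol, give or take 1.1 kcal/mol. That count is mostly of cycloadditions, though, and a whole class of any kind can lie outside its margin. Counting this class alone, 52 steps give a median correction of +3.4 kcal/mol, four in five between +3.2 kcal/mol and +3.7 kcal/mol; this step lies at the upper end of that range. The reaction energy with zero-point energy of a further step of this class is estimated by its electronic reaction energy plus 3.4 kcal/mol, the margin being 0.3 kcal/mol, as far as that range reaches from the median; it is the correction's spread that the margin measures: how accurate the reaction energy is at this level is another matter. The coarser rule, worked on this step, gives -26.0 kcal/mol where the calculation has -26.8 kcal/mol: 0.8 kcal/mol apart, inside the coarser rule's margin of 1.1 kcal/mol. With the class known, -30.5 kcal/mol plus 3.4 kcal/mol comes to -27.1 kcal/mol, which leaves 0.3 kcal/mol to the computed -26.8 kcal/mol, inside the class's margin of 0.3 kcal/mol; the nearer estimate is the class's.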